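`C[Se@:6]([CH2:3][C:1](F)=[CH2:9])=[O:8]`

What happens to this fluorine-bearing allylic selenoxide, and how high is the barrier on its way?

Let us take it slowly and keep the labels in view, beginning with what the drawing tells us. Se6 carries a methyl group, the oxygen O8 and the methylene carbon C3. C3 is joined to C1, and C1 carries the fluorine and a double bond to the methylene end C9. So the atoms O8, Se6, C3, C1 and C9 form one chain, with the fluorine on its C1.

Written out with its labels, the step is `C[Se@:6]([CH2:3][C:1](F)=[CH2:9])=[O:8]>>C[Se:6][O:8][CH2:9][C:1](F)=[CH2:3]`.

The step drawn here, read from left to right, is a [2,3]-sigmatropic rearrangement of an allylic sulfoxide or selenoxide (the Mislow-Evans type).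

Now compare the two sides atom by atom. On the left, O8 sits on selenium; on the right, that same oxygen sits on C9 and selenium is still attached to it. Se6 has three neighbours on the left and two on the right. C9-O8 forms and C3-Se6 breaks. Se6-O8 drops to a single bond, C1-C3 rises to a double bond and C9-C1 drops to a single bond. The fluorine stays on C1, the middle one of the three carbons C3, C1 and C9, and C3 is now the methylene end of the alkene. At the transition state the reacting atoms Se6, O8, C9, C1 and C3 form a ring of five atoms.

That is all the drawing offers, and the calculation takes us on from here. Two conventions come in at this point. What follows is electronic energy at B3LYP-D3(BJ)/def2-SVP in the gas phase, with each barrier counted from the minimum at the reactant end of the path, wherever nothing else is named. The bond orders are of Wiberg's kind, in the IAO basis. The path runs in one stage.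

We will put our questions as the path reaches them. Look at C9-O8 and C3-Se6. 4% of the way along the stretch of the path in which the bonds change, the electronic energy at B3LYP-D3(BJ)/def2-SVP in the gas phase lies 2.8 kcal/mol above the minimum at the reactant end of the path; C9-O8 measures 2.66 Å (bond order 0.07), C3-Se6 measures 2.14 Å (0.70).

Where does the transition state lie? The transition state is reached at 48% of the stretch of the path in which the bonds change.

Your own question comes next: how high is the barrier? For the climb the calculation gives a 10.3 kcal/mol barrier above the minimum at the reactant end of the path, in electronic energy at B3LYP-D3(BJ)/def2-SVP in the gas phase. Beside it stands a 19.3 kcal/mol barrier above the minimum at the reactant end of the path, in electronic energy at ωB97M-V/def2-TZVP//B3LYP-D3(BJ)/def2-SVP in the gas phase.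

How far has the change in bond order gone at the transition state? The two forming and breaking bonds have made 42% of their change in bond order at the transition state, on average: by that measure (under 40% early, over 60% late) it is central; where it lies on the way, in per cent of the stretch, is another measure.

Now look at C9-O8 and C3-Se6 once again. 49% of the way along the stretch of the path in which the bonds change, the electronic energy at B3LYP-D3(BJ)/def2-SVP in the gas phase lies 10.3 kcal/mol above the minimum at the reactant end of the path; C9-O8 measures 2.09 Å (bond order 0.35), C3-Se6 measures 2.55 Å (0.38).

The path goes on beyond the point at 49% of that stretch: the energy there is still 27.9 kcal/mol above the minimum at the product end of the path.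

For the whole step the calculation gives a -17.6 kcal/mol reaction energy between the minima at the two ends of the path, in electronic energy at B3LYP-D3(BJ)/def2-SVP in the gas phase.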